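Seeing `C(=O)(OC)[C@@H](C)CCC[C@@]1(Oc2c(c([c:9](c(c2C)C)[O-:5])C)CC1)C.Fc1ccc([CH2:1][Br:3])cc1>>C(CC[C@@H](C(OC)=O)C)[C@@]1(Oc2c(c([c:9](c(c2CC1)C)[O:5][CH2:1]c1ccc(F)cc1)C)C)C.[Br-:3]` the forecaster thought of a rear attack by O5 on C1. What happens here is a displacement of halide from an alkyl halide by an aryloxide.

I fix the drawing before anything else. The substrate is `O(C([C@H](CCC[C@]1(CCc2c(C)[c:9](c(c(c2O1)C)C)[O-:5])C)C)=O)C`, and its side chain ends in the ester group. O5 bears the negative charge. The ring carbon C9 holds O5, and a methyl group stands on each ring carbon beside C9. The fluorobenzyl bromide is `c1c(ccc([CH2:1][Br:3])c1)F`, with fluorine para to the ring position that carries C1. C1 bears Br3. O5-C1 forms and C1-Br3 breaks. That is the whole drawn change, and I commit to it.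

Now the forecaster's reasoning. The forecaster judged the aryloxide a delocalised anion. It reasoned that three methyl groups, an alkyl group and a para ether oxygen would make this anion strongly basic. It concluded that O5 should be a strong nucleophile. The forecaster expected bromide to be a far weaker base, so it expected a clearly exothermic step and an early to moderately early transition state. The forecaster argued that the ring on C1 would help the transition state through overlap. It judged the two methyl groups beside O5 a small penalty. From all this it guessed one figure for the barrier. It guessed one length each for O5-C1 and C1-Br3 in the transition structure.

I turn to the energy. OrbMol v2 (a neural network potential) gave the geometries and energies. Gas-phase free energy (298 K and 1 atm, Grimme's treatment of low modes) is meant, counted from the complex of both partners, save where noted. For this step the calculation arrives at a barrier of 9.6 kcal/mol. The blind forecast of 9.0 kcal/mol for the barrier lies 0.6 kcal/mol under the calculated value. A single initial conformer underlies the barrier.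

Charge comes next. GFN2-xTB gave charges and Wiberg bond orders. The substrate has given up charge at the saddle point, and the fluorobenzyl bromide has taken up charge at the transition state. On the ring side, the saddle point shows a C9-O5 bond order of 1.29 in the transition structure.

I take the forming bond now. Its saddle point has an O5-C1 bond order of 0.26. I anchor this bond on the far side with O5-C1 measuring 1.44 Å in the path's last minimum. Next comes an O5-C1 distance of 2.15 Å at the saddle point. The guess of 2.08 Å for O5-C1 is 0.07 Å shorter than the calculated value.

One bond remains, the one that breaks. The computed structure has a C1-Br3 bond order of 0.48. I begin its lengths with C1-Br3 of length 1.98 Å in the path's first minimum. Then I have C1-Br3 measuring 2.42 Å in the transition state. The guess of 2.31 Å for C1-Br3 is 0.11 Å shorter than the calculated value. The potential imitates ωB97M-V in def2-TZVPD.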